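A: Begin with what the forecaster could see. It had the two drawn structures, the list of bonds that change, the level and the medium. It had no energy, no length and no bond order from any calculation.

B: And the structures themselves?

A: The reactant is `O[N+]1=[C-]CCN1`, a five-membered ring. With labels it is `O[N+:1]1=[C-:8][CH2:3]CN1`. N1 carries a hydroxyl group and a formal positive charge, and C8 beside it carries a formal negative charge. On the other side of C8 sits the methylene carbon C3 with H3 on it.

B: The product?

A: That is `O[N:1]1[CH:8]=[CH:3]CN1`, with no formal charges left. C3-H3 breaks and C8-H3 forms. As drawn, N1-C8 drops to a single bond, and C8-C3 rises to a double bond. The hydrogen moves from one carbon to its neighbour.

B: How did the forecaster get from there to a barrier?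

A: The forecaster pictured C8 as a carbene with an empty orbital fed by the lone pair of N1. It reasoned that H3 would migrate as a hydride into that orbital. Without the nitrogen, it thought, such a shift would cost almost nothing. The forecaster argued that the donation from N1 should push the accepting orbital up, so the barrier was expected to go up with it.

B: Did the hydroxyl group enter?

A: The forecaster thought that the hydroxyl group would pull on N1 by induction and dampen the donation. It reasoned that this should take a bit off the barrier of a plain amino carbene. It also assumed that the hydrogens on C3 would be well aligned with the empty orbital.

B: And the geometry of the saddle point?

A: The forecaster pictured H3 bridging both carbons in a three-centre arrangement. It expected the forming bond to be the shorter of the two. It reasoned that the energy released should pull the transition state toward the reactant side, while the stabilised carbene was thought to delay it. The forecaster concluded from this balance that the transition state would be central.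

B: Then the calculation. Start with the geometry. Where does H3 begin?

A: The optimised reactant has a C3-H3 distance of 1.11 Å at the reactant end of the path.

B: And at the saddle point, the bond that is being made?

A: There the hydrogen has a C8-H3 distance of 1.28 Å at the transition state. The forecast of 1.30 Å for C8-H3 was 0.02 Å too long, which counts as a hit.

B: The bond it is leaving?

A: The same structure shows a C3-H3 distance of 1.41 Å. On that length, the forecast of 1.38 Å for C3-H3 was 0.03 Å too short, which counts as a hit.

B: Lengths alone say only so much about how far each bond has changed. What measure do you use?

A: A convention comes with it: by bond order is meant the Wiberg bond order in the IAO basis, by charge the IAO charge, at B3LYP-D3(BJ)/def2-SVP. At the saddle point the calculation finds a C8-H3 bond order of 0.50 at the transition state and a C3-H3 bond order of 0.40.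

B: As shares of the whole change?

A: C8-H3 stands at 53% of its change in bond order, and C3-H3 stands at 58% of its change in bond order. C3-H3 and C8-H3 are about equally far along at the transition state.

B: The two ring bonds that change their order?

A: They stand at an N1-C8 bond order of 1.26 at the transition state and a C8-C3 bond order of 1.47.

B: Does the path have any intermediate stop?

A: The path has a single stage, with a synchronicity of 0.96 at the transition state.

B: The average over the two bonds to H3?

A: The two forming and breaking bonds have made 56% of their change in bond order on average at the transition state. As to where the saddle point lies, the blind forecast that the transition state would be central holds: this is a central transition state.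

B: Does the hydrogen carry charge across?

A: The reactant has 0.14 e on H3 at the reactant end of the path, and the saddle point has 0.20 e on H3 at the transition state. H3 grows more positive, so by this measure the guess that it would migrate as a hydride does not hold.

B: Now the energies. How are they counted?

A: For all of them, barriers are counted from the minimum at the reactant end of the path; unless something else is named they are given in electronic energy, in the gas phase, at M06-2X/def2-TZVP//B3LYP-D3(BJ)/def2-SVP. Across the whole step the calculation gives a reaction energy of -25.3 kcal/mol in electronic energy between the minima at the two ends of the path at M06-2X/def2-TZVP//B3LYP-D3(BJ)/def2-SVP in the gas phase.

B: And the climb?

A: The shift of H3 has a barrier in electronic energy above the minimum at the reactant end of the path at M06-2X/def2-TZVP//B3LYP-D3(BJ)/def2-SVP in the gas phase that comes to 38.0 kcal/mol.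

B: Against what was put down blind?

A: For this height, the blind forecast of 32.0 kcal/mol for the barrier in electronic energy above the minimum at the reactant end of the path at M06-2X/def2-TZVP//B3LYP-D3(BJ)/def2-SVP in the gas phase was 6.0 kcal/mol too low.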